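`CC(O)[C:5](O[CH2:9][CH2:4][OH:7])=[O:6]`

How far apart do the barriers of this ester's step lie at two levels of calculation, and what do I allow for on a next step of its class?

Let us begin with the drawing. C5 is the ester carbon: it carries the carbonyl oxygen O6, the chain oxygen, and a carbon bearing a methyl group and a hydroxyl group. The chain oxygen leads to the methylene carbon C9, then to the methylene carbon C4, which bears the hydroxyl group of O7 and H7: `CC(O)[C:5](O[CH2:9][CH2:4][OH:7])=[O:6]>>CC(O)[C:5]1([OH:6])O[CH2:9]1.[O:7]=[CH2:4]`. A class here gathers steps in which the same bonds change; in this step a carbon-carbon bond forms, a hydrogen-oxygen bond forms, a carbon-carbon bond breaks, a hydrogen-oxygen bond breaks, a carbon-oxygen single bond becomes a double bond and a carbon-oxygen double bond becomes a single bond; its fellow members are steps that start from one molecule, from two public data sets, recomputed here. The class takes in which changing bonds share an atom and leaves out all else in a structure; in size the members go up to 10 non-hydrogen atoms.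

The reactant is one molecule, an ester of lactic acid and ethylene glycol. The O7-H7 bond breaks, and the O6-H7 bond forms at the carbonyl oxygen. C9-C4 breaks, which severs the chain between its two methylene carbons. C4-O7 rises to a double bond, and C5-O6 drops to a single bond. C9-C5 forms as the new carbon-carbon bond. At the saddle point the reacting atoms form a ring of six atoms: H7, O7, C4, C9, C5 and O6. Two molecules emerge: formaldehyde, from C4 and O7, and an epoxide, whose new three-membered ring holds C5, C9 and the former chain oxygen, with C5 now bearing a hydroxyl group.

Geometries from B3LYP-D3(BJ)/def2-SVP; on them electronic energies in the gas phase, barriers from the minimum at the reactant end of the path. The barrier of this step: 74.2 kcal/mol at M06-2X/def2-TZVP; 76.6 kcal/mol at ωB97M-V/def2-TZVP; the move, +2.4 kcal/mol. Over 178 steps of the class, computed alike, that change has a median of +0.4 kcal/mol; its middle eight tenths run from -0.5 kcal/mol to +2.2 kcal/mol: this step lies over the upper end of that span. In the median the class hardly moves, by +0.4 kcal/mol: what matters is the allowance; for a next step computed alike expect the barrier at ωB97M-V/def2-TZVP within 1.8 kcal/mol of its barrier at M06-2X/def2-TZVP plus the class's median: in the class itself that held for eight of ten or more of the steps. With nothing added this step's barriers at M06-2X/def2-TZVP and at ωB97M-V/def2-TZVP lie 2.4 kcal/mol apart; with the median added the sum reads 74.6 kcal/mol and misses by 2.0 kcal/mol: outside the allowance. This step is itself among the 178 steps counted.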